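`C/[CH:9]=[CH:5]/[CH:3]=[CH:7]/C#N.C[CH:4]=[O:1]>>C[C@@H:9]1[CH:5]=[CH:3][C@H:7](C#N)[C@@H:4](C)[O:1]1`

`C/[CH:9]=[CH:5]/[CH:3]=[CH:7]/C#N.FC(F)(F)[CH:4]=[O:1]>>C[C@H:9]1[CH:5]=[CH:3][C@@H:7](C#N)[C@H:4](C(F)(F)F)[O:1]1`

As drawn, from left to right, either reaction is a hetero-Diels-Alder reaction of a diene with a heterodienophile.

The single change between the two structures is the group on C4 of the aldehyde: a methyl group in the methyl member, a trifluoromethyl group in the trifluoromethyl member. The aldehyde is acetaldehyde in the methyl member and trifluoroacetaldehyde in the trifluoromethyl member; in each, C4 is doubly bonded to O1 and carries one hydrogen. The diene is the same open-chain nitrile in both members: a chain of four carbons, C9, C5, C3 and C7, with double bonds between C9 and C5 and between C3 and C7, a methyl group on C9 and a cyano group on C7. In both reactions two new bonds form, C7-C4 and C9-O1, and no bond breaks. C4-O1 drops to a single bond, as do C5-C9 and C7-C3, while C3-C5 rises to a double bond. The changed group sits directly on a reacting atom: C4 receives the new bond to C7. Each product is a ring of six atoms, running O1, C9, C5, C3, C7, C4, with one double bond, between C5 and C3. The ring carries a methyl group on C9, a cyano group on C7, and on C4 the group of its member.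

At 1.0 kcal/mol or less a gap counts as too close to call; every barrier below is computed at B3LYP-D3(BJ)/def2-SVP in the gas phase; each structure is optimised at B3LYP-D3(BJ)/def2-SVP, and the harmonic frequencies are computed on it at the same level; for either member a barrier is the height above the separated molecules; the free energies are for 298.15 K, each molecule taken as an ideal gas at 1 atm; from two separated molecules a barrier in free energy also counts the free motion that is lost when the two move as one at the saddle point, which the electronic energy leaves out. The members are compared by their exo transition states, and the endo ones are left out.

For the methyl member the barrier in electronic energy is 19.8 kcal/mol, for the trifluoromethyl member it is 11.8 kcal/mol; between the two lies a gap of 8.0 kcal/mol, the trifluoromethyl member being the lower.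

In free energy the barrier is 35.2 kcal/mol for the methyl member and 27.8 kcal/mol for the trifluoromethyl member; between the two lies a gap of 7.4 kcal/mol, the trifluoromethyl member being the lower.

The methyl member's barrier moves by +15.4 kcal/mol from electronic energy to free energy, the trifluoromethyl member's by +16.0 kcal/mol; with its sign, as the trifluoromethyl member's barrier less the methyl member's, the gap reads -8.0 kcal/mol and then -7.4 kcal/mol: a move of 0.6 kcal/mol.

Across 509 counted pairs of 516 reactions in this class, a single barrier moves by a median of 15.2 kcal/mol, the gap of a pair by a median of 0.4 kcal/mol, signs left aside; eight of ten gaps stay within 0.7 kcal/mol; counted over the 357 pairs whose gap is called in electronic energy: the same order in free energy in 325, the other order in none, too close to call in 32; this pair is among those counted.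

Turning to a further pair of the class, carry the gap over from electronic energy to free energy unchanged and allow 0.7 kcal/mol, which covers eight cases of ten; a barrier by itself moves by 15.2 kcal/mol in the median, at least twice as far as a gap (0.4 kcal/mol); how true the harmonic treatment is lies outside these numbers.

For this pair the gap's move is 0.6 kcal/mol: within the 0.7 kcal/mol that covers eight cases of ten; the order of the two holds, with the trifluoromethyl member the lower in electronic energy as in free energy.

How often such an estimate holds was counted on some computed cases of the class; for further cases it may hold less often.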